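Picture what the forecaster had in hand: the drawn structures, the list of bonds that change, and the method to be used. It had no geometry, no energy, no bond order. You can start from the same place. The reactant is `C[C:5](C)([OH:2])[C:8](C)(C)[C:4](=O)O`. The hydroxyl oxygen O2 sits on C5, C5 is bonded to C8, and C8 carries the carboxyl carbon C4. The products are the alkene `C[C:5](C)=[C:8](C)C` and `O=[C:4](O)[OH:2]`. Read the two sides against each other: C4-O2 forms, C8-C4 breaks, C5-O2 breaks, and C5-C8 rises to a double bond. The reacting atoms O2, C5, C8 and C4 close a ring of four atoms at the transition state.

What did the forecaster make of that ring? The forecaster reasoned that the orbitals of so tight a loop could not line up properly. It expected the methyl groups on C5 to steady any positive charge that might develop there as O2 leaves. The forecaster thought that the carboxyl carbon could accept the incoming oxygen. Even with that help the forecaster expected a steep climb, since it pictured no proton relay and no wider ring to ease the geometry. On the lengths, the forecaster expected the new carbon-oxygen bond to be advanced yet unfinished at the top. It guessed that the breaking carbon-carbon bond would be the longer of the two, since it reasoned that such bonds are longer to begin with. The forecaster assumed both changes to be roughly midway and the overall energy change to be small, so it expected a central transition state.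

Now to the optimised saddle point, which has a single imaginary frequency of 513i cm-1. Where does the new bond stand? The structure shows C4-O2 at 1.53 Å at the transition state. On this distance, the forecast of 1.98 Å for C4-O2 was 0.45 Å too long. And the bond between C8 and the carboxyl carbon? It starts with C8-C4 at 1.53 Å at the reactant end of the path, and the saddle point has C8-C4 at 1.73 Å at the transition state. The forecast of 2.12 Å for C8-C4 was 0.39 Å too long. The third bond of the ring appears with C5-O2 at 2.07 Å.

How high is the climb? A word on conventions: the level is ωB97M-V/def2-TZVP//B3LYP-D3(BJ)/def2-SVP in the gas phase and the energies are given in electronic energy, unless something else is named; a barrier is counted from the minimum at the reactant end of the path. The calculation gives a barrier of 64.9 kcal/mol in electronic energy above the minimum at the reactant end of the path at ωB97M-V/def2-TZVP//B3LYP-D3(BJ)/def2-SVP in the gas phase. For the height, then, the blind forecast of 58.0 kcal/mol for the barrier in electronic energy above the minimum at the reactant end of the path at ωB97M-V/def2-TZVP//B3LYP-D3(BJ)/def2-SVP in the gas phase was 6.9 kcal/mol too low. The two ends of the path are separated by an 11.0 kcal/mol reaction energy in electronic energy between the minima at the two ends of the path at ωB97M-V/def2-TZVP//B3LYP-D3(BJ)/def2-SVP in the gas phase.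

How far along have the bonds come at the top? You need one more convention here: the bond orders are of Wiberg's kind, in the IAO basis and the charges are IAO charges, at B3LYP-D3(BJ)/def2-SVP. By that measure, C4-O2 has made 66% of its change in bond order at the transition state, and C8-C4 has made 32% of its change in bond order. For the bond from C5 to the oxygen, C5-O2 has made 71% of its change in bond order. On average the three forming and breaking bonds stand at 57% of their change in bond order. As to where the saddle point sits, the blind forecast that the transition state would be central holds: the transition state is central.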